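`Fc1c(F)c(F)c([S@:7]([S:6][CH3:1])=[O:8])c(F)c1F>>[CH2:1]=[S:6].Fc1c(F)c(F)c([S:7][OH:8])c(F)c1F`

`Brc1ccc([S@:7]([S:6][CH3:1])=[O:8])cc1>>[CH2:1]=[S:6].Brc1ccc([S:7][OH:8])cc1`

One class holds both reactions shown: taken from left to right as drawn, either one is a syn elimination of a thiosulfinate over five centres, giving a thiocarbonyl compound and a sulfenic acid.

The pentafluorophenyl member and the 4-bromophenyl member start from the same stretch of atoms: a methyl carbon, C1, carries H1 and is joined to S6, S6 is joined to S7, and S7 carries O8 and a ring. Each left-hand side is one molecule, the thiosulfinate, and each right-hand side is two. One of these two is the same for both members: the thiocarbonyl compound, made of S6 and C1 with its two remaining hydrogens. The other is the sulfenic acid, in which the ring stands on S7, S7 is joined to O8, and O8 carries the former H1.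

The H1-O8 bond is new on the right-hand side, and the H1-C1 and S6-S7 bonds are gone. C1-S6 rises to a double bond. The sulfur-oxygen bond at S7 is drawn double on the left and single on the right.

One group separates the members: the ring on S7. In the pentafluorophenyl member, fluorine stands on all five ring carbons that are free to carry it. In the 4-bromophenyl member, bromine stands on the ring carbon opposite the one joined to S7, and the other four carry hydrogen. On each side the ring is bonded directly to S7, an atom whose bonds change, and the fluorines and the bromine stand further off.

Only the level changes; the reaction energies stay electronic and in the gas phase; both reaction energies are defined alike: the difference between the separate, relaxed molecules of the two sides, with the left-hand side subtracted; the four numbers rest on the structures optimised at B3LYP-D3(BJ)/def2-SVP; reaction energies are ranked with their signs, the more negative being the lower, and not ranked at 1.0 kcal/mol or less apart.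

At B3LYP-D3(BJ)/def2-SVP the pentafluorophenyl member shows a reaction energy of 15.6 kcal/mol, the 4-bromophenyl member one of 20.7 kcal/mol; the difference comes to 5.1 kcal/mol, and the lower value belongs to the pentafluorophenyl member.

At ωB97M-V/def2-TZVP, 19.2 kcal/mol is computed as the reaction energy of the pentafluorophenyl member, 26.1 kcal/mol as that of the 4-bromophenyl member; the two differ by 6.9 kcal/mol, with the pentafluorophenyl member the lower.

The difference, the 4-bromophenyl member's reaction energy less the pentafluorophenyl member's, is what a formal exchange would cost or give: the 4-bromophenyl member's reaction forwards together with the pentafluorophenyl member's backwards.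

On going from B3LYP-D3(BJ)/def2-SVP to ωB97M-V/def2-TZVP the reaction energy of the pentafluorophenyl member shifts by +3.6 kcal/mol, the one of the 4-bromophenyl member by +5.4 kcal/mol; the difference between the two changes by 1.8 kcal/mol, from +5.1 kcal/mol to +6.9 kcal/mol.

From 64 reactions of this class 82 pairs were formed and counted: by size, reaction energies shift by 4.4 kcal/mol in the median and differences change by 1.2 kcal/mol; eight in ten differences change by no more than 1.9 kcal/mol; a lower member can be named at B3LYP-D3(BJ)/def2-SVP in 65 pairs: at ωB97M-V/def2-TZVP the same member is lower in 53, the other in none, and the call is too close in 12; the pairs counted for the class include this pair.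

For one more pair from the class, the difference at ωB97M-V/def2-TZVP can be put equal to the one at B3LYP-D3(BJ)/def2-SVP, a rule that is off by 1.9 kcal/mol or less eight times out of ten; in 53 of the 65 ranked pairs the lower member stays the same; for a single reaction energy the median shift is 4.4 kcal/mol: at least twice a difference's 1.2 kcal/mol; the counts compare one setting with the other and give no verdict on either level.

The rule, applied to this pair, misses by 1.8 kcal/mol, within the 1.9 kcal/mol allowed; the pentafluorophenyl member stays the lower member, at B3LYP-D3(BJ)/def2-SVP and at ωB97M-V/def2-TZVP.

How often such an estimate holds was counted on some computed cases of the class; for further cases it may hold less often.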